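`CC(=O)[C:2]#[N+:4][O-:3].CO[C:6](C)=[CH2:8]`

Two bonds have to be made, C2-C6 and O3-C8. No bond is broken outright. The partners are `CC(=O)[C:2]#[N+:4][O-:3]`, in which C2, N4 and O3 stand in a row with a formal positive charge on N4 and a formal negative charge on O3, and `CO[C:6](C)=[CH2:8]`, whose C6 carries a methoxy group and a methyl group while C8 is a methylene end. C2 bears the acetyl group. In the drawn structures C2-N4 drops to a double bond and C6-C8 drops to a single bond. The result is `CO[C@@:6]1(C)[C:2](C(C)=O)=[N:4][O:3][CH2:8]1`, a ring of five atoms as drawn, in which C6 has become a stereocentre with four different neighbours and O3 links N4 to C8. At the saddle point the reacting atoms form a ring of five atoms. The saddle point and the minima on both sides of it were optimised at B3LYP-D3(BJ)/def2-SVP in the gas phase; each of the other levels enters as a single point on those structures.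

How high is the barrier of this step, and by how much does the number differ when the energies are evaluated at another level? A convention comes before any number: barriers are counted from the separated molecules; unless something else is named they are given in electronic energy, in the gas phase, at B3LYP-D3(BJ)/def2-SVP.

The shifts come first, taken by the names of the levels. For the level with the same functional name, set against B3LYP-D3(BJ)/def2-SVP, B3LYP/6-31G(d)//B3LYP-D3(BJ)/def2-SVP raises the barrier, counted from the separated molecules, by 5.7 kcal/mol, both in electronic energy in the gas phase (this shift includes the effect of dropping the dispersion correction). With the next functional name and that same basis set, set against B3LYP-D3(BJ)/def2-SVP, M06-2X/6-31G(d)//B3LYP-D3(BJ)/def2-SVP raises the barrier, counted from the separated molecules, by 3.9 kcal/mol, both in electronic energy in the gas phase. With the triple-zeta basis set under that name, set against B3LYP-D3(BJ)/def2-SVP, M06-2X/def2-TZVP//B3LYP-D3(BJ)/def2-SVP raises the barrier, counted from the separated molecules, by 8.9 kcal/mol, both in electronic energy in the gas phase. Two levels remain. For one of them, set against B3LYP-D3(BJ)/def2-SVP, PBE0-D3(BJ)/def2-SVP//B3LYP-D3(BJ)/def2-SVP moves the barrier, counted from the separated molecules, by 0.8 kcal/mol, which counts as about the same, both in electronic energy in the gas phase. For the other, set against B3LYP-D3(BJ)/def2-SVP, ωB97X-D/6-311+G(d,p)//B3LYP-D3(BJ)/def2-SVP raises the barrier, counted from the separated molecules, by 6.0 kcal/mol, both in electronic energy in the gas phase.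

The barriers themselves come next, in the same order. At the geometry's own level the calculation finds a 12.7 kcal/mol barrier in electronic energy above the separated molecules at B3LYP-D3(BJ)/def2-SVP in the gas phase. The single points then give an 18.5 kcal/mol barrier in electronic energy above the separated molecules at B3LYP/6-31G(d)//B3LYP-D3(BJ)/def2-SVP in the gas phase. Next stands a 16.6 kcal/mol barrier in electronic energy above the separated molecules at M06-2X/6-31G(d)//B3LYP-D3(BJ)/def2-SVP in the gas phase. The same structures yield a 21.6 kcal/mol barrier in electronic energy above the separated molecules at M06-2X/def2-TZVP//B3LYP-D3(BJ)/def2-SVP in the gas phase. The fifth entry is a 13.5 kcal/mol barrier in electronic energy above the separated molecules at PBE0-D3(BJ)/def2-SVP//B3LYP-D3(BJ)/def2-SVP in the gas phase. The series closes with an 18.7 kcal/mol barrier in electronic energy above the separated molecules at ωB97X-D/6-311+G(d,p)//B3LYP-D3(BJ)/def2-SVP in the gas phase.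

What does the step release once the ring is closed? The computed answer at the geometry's own level is a -39.4 kcal/mol reaction energy in electronic energy between the separate, relaxed molecules of the two sides at B3LYP-D3(BJ)/def2-SVP in the gas phase. The single points give a -35.5 kcal/mol reaction energy in electronic energy between the separate, relaxed molecules of the two sides at B3LYP/6-31G(d)//B3LYP-D3(BJ)/def2-SVP in the gas phase. After it comes a -50.4 kcal/mol reaction energy in electronic energy between the separate, relaxed molecules of the two sides at M06-2X/6-31G(d)//B3LYP-D3(BJ)/def2-SVP in the gas phase. The next value is a -42.6 kcal/mol reaction energy in electronic energy between the separate, relaxed molecules of the two sides at M06-2X/def2-TZVP//B3LYP-D3(BJ)/def2-SVP in the gas phase. Then there is a -45.3 kcal/mol reaction energy in electronic energy between the separate, relaxed molecules of the two sides at PBE0-D3(BJ)/def2-SVP//B3LYP-D3(BJ)/def2-SVP in the gas phase. The remaining level has a -42.9 kcal/mol reaction energy in electronic energy between the separate, relaxed molecules of the two sides at ωB97X-D/6-311+G(d,p)//B3LYP-D3(BJ)/def2-SVP in the gas phase.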